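The ring in which the bonds change, six reacting atoms at the saddle point, belongs to this step: `CS(=O)(=O)/[CH:8]=[CH:1]/[CH:7]=[CH2:6].N#C[C:5](C#N)=[CH2:9]>>CS(=O)(=O)[C@H:8]1[CH:1]=[CH:7][CH2:6][CH2:9][C:5]1(C#N)C#N`. As drawn, from left to right, this step is a Diels-Alder reaction. Along the chain of the left-hand molecule, C8 carries the methylsulfonyl group and is double-bonded to C1, C1 is joined to C7, and C7 is double-bonded to the methylene end C6. In the partner, C5 carries two cyano groups and is double-bonded to the methylene end C9. Two bonds form, C6-C9 and C8-C5. C1-C8, C6-C7 and C9-C5 each drop to a single bond, and C7-C1 rises to a double bond. The drawn product is a ring of six carbons in which C8, still bearing the sulfonyl group, stands next to C5 with its two cyano groups.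

Nothing in these drawings gives an energy. The saddle point and the minima on both sides were optimised at B3LYP-D3(BJ)/def2-SVP, and every other level discussed in this case is a single point on those structures. Three questions are open. How high is the barrier at the level of the geometry? How large is the reaction energy there? What do the other levels give for the same saddle point and the same minima?

Unless something else is named, barriers are counted from the separated molecules and given in electronic energy, in the gas phase, at B3LYP-D3(BJ)/def2-SVP. The step comes out with a barrier that comes to 6.6 kcal/mol in electronic energy above the separated molecules at B3LYP-D3(BJ)/def2-SVP in the gas phase. Across the whole step the calculation places a -45.5 kcal/mol reaction energy in electronic energy between the separate, relaxed molecules of the two sides at B3LYP-D3(BJ)/def2-SVP in the gas phase. Each shift below is counted against these structures' own level, and each concerns this one saddle point.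

The next single points use M06-2X/def2-TZVP, which has its own functional and its own basis set. What height does it assign to the saddle point? The step meets a barrier that comes to 14.7 kcal/mol in electronic energy above the separated molecules at M06-2X/def2-TZVP//B3LYP-D3(BJ)/def2-SVP in the gas phase. For the reaction as a whole, the same single points yield a -41.7 kcal/mol reaction energy in electronic energy between the separate, relaxed molecules of the two sides at M06-2X/def2-TZVP//B3LYP-D3(BJ)/def2-SVP in the gas phase. In electronic energy in the gas phase, the change from B3LYP-D3(BJ)/def2-SVP to M06-2X/def2-TZVP//B3LYP-D3(BJ)/def2-SVP raises the barrier, counted from the separated molecules, by 8.1 kcal/mol.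

Two further levels use one functional with two basis sets, and they are taken in turn. With the first of these, the calculation assigns the step a barrier that comes to 13.0 kcal/mol in electronic energy above the separated molecules at ωB97X-D/6-311+G(d,p)//B3LYP-D3(BJ)/def2-SVP in the gas phase. Beside this barrier stands a -45.2 kcal/mol reaction energy in electronic energy between the separate, relaxed molecules of the two sides at ωB97X-D/6-311+G(d,p)//B3LYP-D3(BJ)/def2-SVP in the gas phase. In electronic energy in the gas phase, the change from B3LYP-D3(BJ)/def2-SVP to ωB97X-D/6-311+G(d,p)//B3LYP-D3(BJ)/def2-SVP raises the barrier, counted from the separated molecules, by 6.4 kcal/mol. The remaining single points return a barrier that comes to 11.3 kcal/mol in electronic energy above the separated molecules at ωB97X-D/def2-SVP//B3LYP-D3(BJ)/def2-SVP in the gas phase. For the reaction they return a -51.6 kcal/mol reaction energy in electronic energy between the separate, relaxed molecules of the two sides at ωB97X-D/def2-SVP//B3LYP-D3(BJ)/def2-SVP in the gas phase. In electronic energy in the gas phase, the change from B3LYP-D3(BJ)/def2-SVP to ωB97X-D/def2-SVP//B3LYP-D3(BJ)/def2-SVP raises the barrier, counted from the separated molecules, by 4.7 kcal/mol.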